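`C/C(Br)=[C:6]1/[CH2:7][C:4](=O)[O:5]1`

Take two bonds, C7-C4 and O5-C6, in this reaction: `C/C(Br)=[C:6]1/[CH2:7][C:4](=O)[O:5]1>>CC(Br)=[C:6]=[CH2:7].O=[C:4]=[O:5]`. As drawn, from left to right, this step is a loss of carbon dioxide from a 4-alkylidene beta-lactone to an allene. What do you have in the reactant, `C/C(Br)=[C:6]1/[CH2:7][C:4](=O)[O:5]1`? A ring of four atoms, running C6, C7, C4, O5 and back to C6. C4 carries the carbonyl oxygen, C7 is a methylene with two hydrogens, and C6 has a double bond out of the ring to a carbon bearing a methyl group and a bromine. What happens to your two bonds? C7-C4 breaks and O5-C6 breaks, and two molecules stand where the ring stood. What is new in them? In `[CH2:7]=[C:6]=C(C)Br`, C7-C6 rises to a double bond, and C6 now bears two double bonds. In `O=[C:4]=[O:5]`, C4-O5 rises to a double bond, and C4 now bears two doubly bound oxygens. B3LYP-D3(BJ)/def2-SVP, gas phase, for energies, geometries and harmonic frequencies alike; in this class one molecule passes through the saddle point, and both barriers count from the reactant at its lowest located minimum. At absolute zero the vibrations still hold energy, the zero-point energy; its change up to the saddle point corrects the electronic barrier. -3.0 kcal/mol: that is the correction of this step, whose barrier is 47.8 kcal/mol in electronic energy and 44.8 kcal/mol with zero-point energy. -3.0 kcal/mol is the median correction over 60 of the class's steps, and -3.3 kcal/mol to -2.7 kcal/mol holds four in five of them; the step told here lies inside that range. An estimate for a further step of the class: its electronic barrier with 3.0 kcal/mol taken off, give or take 0.3 kcal/mol; at least four counted steps in five bear that out. On this step the rule predicts 44.8 kcal/mol, the calculation finds 44.8 kcal/mol, 0.0 kcal/mol away, inside the margin.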